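The forecaster could see the drawing of the step and the list of bonds that change. It could see no number from the calculation.

The step as drawn is `CCC[CH2:1][CH2:3][Se@:2](C)=[O:5]>>CCC[CH:1]=[CH2:3].C[Se:2][OH:5]`. The step drawn here, read from left to right, is a selenoxide syn elimination.

Read the left side of the drawing atom by atom. Se2 carries three groups: a methyl group, the oxygen O5 and the carbon C3. C3 is a methylene end of a straight chain of five carbons, and its neighbour C1 holds the hydrogen H1. The rest of the chain and the methyl group on selenium carry no marked bond. Two bonds break on the way to the right side, H1-C1 and C3-Se2, and one forms, H1-O5. C1-C3 rises to a double bond in the alkene `[CH2:3]=[CH:1]CCC`, and Se2-O5 drops to a single bond. H1 ends on O5 in `C[Se]O`, and that oxygen stays on selenium.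

From these structures the forecaster reasoned that O5 would be a strong internal base. The forecaster thought that C3-Se2 would be long and weak. It concluded that the elimination should go easily. It expected the cyclic arrangement of the reacting atoms to cost some entropy. It judged that the enthalpy needed should be small. The forecaster inferred its barrier from these points.

At the transition state the forecaster expected C3-Se2 to be strongly stretched but still a bond. It reasoned that a weak bond would give way to stretching. H1 was expected to sit between C1 and O5, with H1-C1 clearly stretched. The forecaster assumed that the step would release free energy. It reasoned that the stretching of both bonds should keep the transition state from being very early. It concluded that the transition state would be central.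

Turning to the calculation, one convention covers all that comes: the level is ωB97M-V/def2-TZVP//B3LYP-D3(BJ)/def2-SVP in the gas phase and the energies are given in free energy (harmonic, 1 M), unless something else is named; a barrier is counted from the minimum at the reactant end of the path. The path has a single stage. In the calculation the climb comes out as a barrier of 22.9 kcal/mol in free energy (harmonic, 1 M) above the minimum at the reactant end of the path at ωB97M-V/def2-TZVP//B3LYP-D3(BJ)/def2-SVP in the gas phase. The blind forecast of 20.0 kcal/mol for the barrier in free energy (harmonic, 1 M) above the minimum at the reactant end of the path at ωB97M-V/def2-TZVP//B3LYP-D3(BJ)/def2-SVP in the gas phase was 2.9 kcal/mol too low. Across the whole step the computed balance is a -7.5 kcal/mol reaction energy in free energy (harmonic, 1 M) between the minima at the two ends of the path at ωB97M-V/def2-TZVP//B3LYP-D3(BJ)/def2-SVP in the gas phase.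

Now the bond that H1 leaves. The optimised path starts from H1-C1 measuring 1.10 Å at the reactant end of the path and arrives at H1-C1 measuring 1.30 Å at the transition state. The forecast of 1.35 Å for H1-C1 was 0.05 Å too long, which counts as a hit.

Next comes the bond between carbon and selenium. The computed path starts from C3-Se2 measuring 2.01 Å at the reactant end of the path and arrives at C3-Se2 measuring 2.49 Å at the transition state. The forecast of 2.35 Å for C3-Se2 was 0.14 Å too short, which counts as a hit.

On the oxygen side, the new bond shows H1-O5 measuring 1.31 Å, and the path ends with H1-O5 measuring 0.98 Å at the product end of the path.

Lengths are one way to read the saddle point, and electrons are another. By bond order is meant the Wiberg bond order in the IAO basis, by charge the IAO charge, at B3LYP-D3(BJ)/def2-SVP. Selenium starts with a charge of 1.08 e on Se2 at the reactant end of the path and shows a charge of 0.71 e on Se2 at the transition state. O5 starts with a charge of -0.88 e on O5 at the reactant end of the path and shows a charge of -0.72 e on O5 at the transition state. H1 starts with a charge of 0.12 e on H1 at the reactant end of the path and shows a charge of 0.22 e on H1 at the transition state.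

The two breaking bonds show a bond order of 0.50 for H1-C1 and a bond order of 0.46 for C3-Se2. The new bond to oxygen shows a bond order of 0.38 for H1-O5, and the carbon pair of the alkene shows a bond order of 1.34 for C1-C3.

How far have the three forming and breaking bonds come by then? H1-C1 has covered 48% of the way to its product bond order, and H1-O5 has covered 46% of the way to its product bond order. C3-Se2 has covered 46% of the way to its product bond order. The three forming and breaking bonds have made 46% of their change in bond order on average. The blind forecast that the transition state would be central holds: this is a central transition state.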